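Look at the groups on the reacting atoms in `C[C@H:3]1[CH2:4][C:6](c2ccncc2)=[N:7]1>>C/[CH:3]=[N:7]\[C:6](c1ccncc1)=[CH2:4]`. C3 carries a methyl group and one hydrogen, and it is a stereocentre as drawn. C4 is a bare methylene. C6 carries a pyridine ring, attached through the ring carbon opposite the ring nitrogen. N7 has only its two neighbours, C3 and C6, with a double bond to C6. The molecule on the left is a four-membered ring with one nitrogen in it. On the right that ring is gone: C4-C3 breaks, C4-C6 rises to a double bond, N7-C3 rises to a double bond, and C6-N7 drops to a single bond. The methyl group stays on C3 and the pyridine ring stays on C6.

As drawn, from left to right, this step is a four-electron ring opening of a 1-azetine.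

We locate the saddle point and the minima on both sides at B3LYP-D3(BJ)/def2-SVP, and every other level here is a single point on those geometries. Two things are open. How high is the barrier at this saddle point? And how far does that number differ from one level to the next?

The level is B3LYP-D3(BJ)/def2-SVP in the gas phase and the energies are given in electronic energy, unless something else is named; a barrier is counted from the reactant at its lowest located minimum. Let us take the shifts before the barriers, going through the levels one name after another. For the first single point, set against B3LYP-D3(BJ)/def2-SVP, B3LYP/6-31G(d)//B3LYP-D3(BJ)/def2-SVP raises the barrier, counted from the reactant at its lowest located minimum, by 1.3 kcal/mol, both in electronic energy in the gas phase. With a new name on the board, set against B3LYP-D3(BJ)/def2-SVP, M06-2X/6-311+G(d,p)//B3LYP-D3(BJ)/def2-SVP raises the barrier, counted from the reactant at its lowest located minimum, by 3.3 kcal/mol, both in electronic energy in the gas phase. The third single point keeps that name and takes another basis set, and there set against B3LYP-D3(BJ)/def2-SVP, M06-2X/6-31G(d)//B3LYP-D3(BJ)/def2-SVP raises the barrier, counted from the reactant at its lowest located minimum, by 4.6 kcal/mol, both in electronic energy in the gas phase. For the last single point, set against B3LYP-D3(BJ)/def2-SVP, ωB97X-D/def2-SVP//B3LYP-D3(BJ)/def2-SVP raises the barrier, counted from the reactant at its lowest located minimum, by 5.8 kcal/mol, both in electronic energy in the gas phase.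

Now the barriers themselves, in the same order of levels, with the geometry's own level at the head. With the saddle point and the minima on both sides kept as optimised at B3LYP-D3(BJ)/def2-SVP, the barrier in electronic energy above the reactant at its lowest located minimum in the gas phase comes to 38.1 kcal/mol at B3LYP-D3(BJ)/def2-SVP, 39.4 kcal/mol at B3LYP/6-31G(d), 41.4 kcal/mol at M06-2X/6-311+G(d,p), 42.6 kcal/mol at M06-2X/6-31G(d) and 43.9 kcal/mol at ωB97X-D/def2-SVP.

What about the two sides of the step, the open-chain molecule on the right against the ring on the left? Taking the levels in that order again, we begin with a reaction energy in electronic energy between the separate, relaxed molecules of the two sides at B3LYP-D3(BJ)/def2-SVP in the gas phase that comes to -3.3 kcal/mol. Next stands a reaction energy in electronic energy between the separate, relaxed molecules of the two sides at B3LYP/6-31G(d)//B3LYP-D3(BJ)/def2-SVP in the gas phase that comes to -1.0 kcal/mol. Then comes a reaction energy in electronic energy between the separate, relaxed molecules of the two sides at M06-2X/6-311+G(d,p)//B3LYP-D3(BJ)/def2-SVP in the gas phase that comes to -0.3 kcal/mol, and behind it a reaction energy in electronic energy between the separate, relaxed molecules of the two sides at M06-2X/6-31G(d)//B3LYP-D3(BJ)/def2-SVP in the gas phase that comes to 0.9 kcal/mol. The list closes with a reaction energy in electronic energy between the separate, relaxed molecules of the two sides at ωB97X-D/def2-SVP//B3LYP-D3(BJ)/def2-SVP in the gas phase that comes to 2.0 kcal/mol.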